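Study note. In `C[N-:6][N+:5]#[C:4]C(C)(C)C` a tert-butyl group sits on C4 and a methyl group on N6; in `[CH:9]#[C:1]Cl` a chlorine sits on C1 and a hydrogen on C9. The whole step as drawn: `CC(C)(C)[C:4]#[N+:5][N-:6]C.Cl[C:1]#[CH:9]>>CC(C)(C)[c:4]1[n:5][n:6](C)[cH:9][c:1]1Cl`. The step drawn here, read from left to right, is a 1,3-dipolar cycloaddition of a nitrile imine to an alkyne.

The left-hand molecule is the nitrile imine: C4 is triple-bonded to N5, N5 carries the formal plus charge and N6 the formal minus charge. Its partner is chloroacetylene, a terminal alkyne with the triple bond between C1 and C9. The product side holds one molecule, `C[n:6]1[cH:9][c:1](Cl)[c:4](C(C)(C)C)[n:5]1`, a pyrazole: a five-membered ring with two neighbouring nitrogens. Two bonds are new there: C4-C1 joins the carbon end of the nitrile imine to the chlorine-bearing alkyne carbon, and N6-C9 joins the methylated nitrogen to the alkyne carbon that carries the hydrogen. The drawing shows no bond lost outright; C4-N5 and C1-C9 are triple on the reactant side and ring bonds on the product side, neither of them drawn triple any more. The formal charges on N5 and N6 are gone as well, the product being drawn neutral. The new bonds fix the orientation: the tert-butyl group on C4 and the chlorine on C1 stand on adjacent ring carbons, and the methylated N6 is bonded to the hydrogen-bearing C9.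

For both reaction energies the reactant side's energy is taken off the product side's: a difference between the separate, relaxed molecules of the two sides; energies, geometries and harmonic frequencies alike come from B3LYP-D3(BJ)/def2-SVP, gas phase; the class is one in which two molecules become one; 298.15 K, every species an ideal gas at 1 atm. This step's reaction energy: -117.4 kcal/mol in electronic energy, -98.5 kcal/mol in free energy; the correction is +18.9 kcal/mol. +14.8 kcal/mol is the entropy term by itself: two freely moving molecules have become one, which trades translation and rotation for vibration; zero-point energy and thermal enthalpy make up the other +4.1 kcal/mol of the correction. Leaving the class aside and counting all 22,021 computed steps in which two molecules become one, none larger than 28 non-hydrogen atoms, the median of the corrections is +18.1 kcal/mol and four in five fall between +16.1 kcal/mol and +19.7 kcal/mol; without a class to go by, the estimate is the electronic reaction energy plus 18.1 kcal/mol, give or take 2.0 kcal/mol. That margin comes from the classes counted, most of them cycloadditions, and does not hold for every class: many steps that join two molecules add only about 15 kcal/mol. Counting this class alone, 384 steps give a median correction of +20.0 kcal/mol, four in five between +18.5 kcal/mol and +21.5 kcal/mol; the step told here stands inside that range. With the class known, add 20.0 kcal/mol to a further step's electronic reaction energy to get the one in free energy, with a margin of 1.5 kcal/mol, as far as that range reaches from the median; the two margins come from how far the corrections scatter; the error of the level itself is in neither. This step by the coarser rule: -99.3 kcal/mol, against -98.5 kcal/mol from the calculation, a gap of 0.8 kcal/mol, inside that rule's margin of 2.0 kcal/mol. The class's rule, worked likewise: -117.4 kcal/mol plus 20.0 kcal/mol gives -97.4 kcal/mol, 1.1 kcal/mol from the computed -98.5 kcal/mol, inside the class's margin of 1.5 kcal/mol; here the coarser rule comes nearer.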